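What sits on and next to the reacting atoms can be read from the drawing: `O=[C:5]=[CH2:3].COC[C:7]#[CH:9]>>COC[C:7]1=[CH:9][C:5](=O)[CH2:3]1`. As drawn, from left to right, this step is a [2+2] cycloaddition of a ketene with an alkyne to a cyclobutenone. The ketene `O=[C:5]=[CH2:3]` is a chain of three heavy atoms. Its terminal methylene carbon C3 bears two hydrogens and is doubly bonded to C5, and C5 is in turn doubly bonded to the oxygen. C5 carries neither hydrogen nor any carbon substituent beyond C3. The alkyne `COC[C:7]#[CH:9]` has a terminal triple bond: C9 bears one hydrogen, and C7, at the other end, bears a methoxymethyl group. In that group a methylene carbon stands between C7 and the ether oxygen, and a methyl group ends the chain. The ether oxygen therefore stands two bonds from C7 and three bonds from C9. The reacting atoms are C3 and C5 on the ketene and C7 and C9 on the alkyne.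

Two bonds form. C3-C7 joins the methylene carbon of the ketene to the alkyne carbon that bears the methoxymethyl group, and C5-C9 joins the oxygen-bearing carbon of the ketene to the alkyne carbon that bears hydrogen. C3-C5 drops to a single bond, and C9-C7 drops to a double bond. The carbon-oxygen double bond at C5 and the methoxymethyl group take part in none of these changes. What is new in the product `COC[C:7]1=[CH:9][C:5](=O)[CH2:3]1` is a four-membered carbon ring of C3, C5, C9 and C7, in which C5 is a ring ketone carbon, C3 a ring methylene, and C9 and C7 the two ends of the ring double bond. Barriers from the separated molecules, in electronic energy, in the gas phase, on geometries optimised at B3LYP-D3(BJ)/def2-SVP. Between B3LYP-D3(BJ)/def2-SVP and B3LYP-D3(BJ)/def2-TZVP this step's barrier moves by +3.0 kcal/mol: from 22.1 kcal/mol to 25.1 kcal/mol. Among the 33 steps of its class computed alike the median move is +2.9 kcal/mol; between +2.2 kcal/mol and +3.8 kcal/mol lie eight of ten: this step lies inside that span. The barrier at B3LYP-D3(BJ)/def2-SVP with the class's median added came within 0.9 kcal/mol of the barrier at B3LYP-D3(BJ)/def2-TZVP in eight of ten or more of these steps: allow for as much on a next step of the class. For this step the sum is 25.0 kcal/mol and the barrier at B3LYP-D3(BJ)/def2-TZVP 25.1 kcal/mol: 0.1 kcal/mol apart, within the allowance; with nothing added the two barriers lie 3.0 kcal/mol apart; this step is itself among the 33 steps counted.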